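Notes to self on the fragmentation of `C[C@@H](O)[C@@H](N)C=O`, labelled `C[C@@H:7]([OH:4])[C@@H:6](N)[CH:1]=O`. Start with what is attached where. C7 carries a methyl group and the hydroxyl oxygen O4. Its neighbour C6 carries the amino group and the aldehyde carbon C1. So the hydroxyl oxygen and the aldehyde carbon sit on adjacent carbons, and the chain O4, C7, C6, C1 is unbroken in the reactant.

The products are `C/[CH:7]=[CH:6]/N` and `O=[CH:1][OH:4]`. Reading the labels across: C1 ends up bonded to O4 in the acid, so C1-O4 forms. The aldehyde carbon leaves the backbone, so C6-C1 breaks. The oxygen leaves its carbon, so C7-O4 breaks. What remains of the backbone is the enamine, where C7-C6 rises to a double bond. The hydrogen on O4 stays on O4 throughout, and the amino group stays on C6. At the saddle point the reacting atoms C1, O4, C7 and C6 form a ring of four atoms.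

The saddle point and the minima on both sides of it were optimised at B3LYP-D3(BJ)/def2-SVP in the gas phase; the other levels are single points on those geometries. Questions to keep in view: how high is the barrier for this step, and by how much does the number differ when the energy is re-evaluated at each of the other two levels?

Convention for these notes: energies are given in electronic energy at B3LYP-D3(BJ)/def2-SVP in the gas phase, unless something else is named, and a barrier is counted from the minimum at the reactant end of the path.

Now the shifts. As the single points come out, in electronic energy in the gas phase, the change from B3LYP-D3(BJ)/def2-SVP to M06-2X/def2-TZVP//B3LYP-D3(BJ)/def2-SVP raises the barrier, counted from the minimum at the reactant end of the path, by 5.7 kcal/mol. For the remaining level, in electronic energy in the gas phase, the change from B3LYP-D3(BJ)/def2-SVP to ωB97M-V/def2-TZVP//B3LYP-D3(BJ)/def2-SVP raises the barrier, counted from the minimum at the reactant end of the path, by 3.3 kcal/mol.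

Now the barriers themselves: on the geometries optimised at B3LYP-D3(BJ)/def2-SVP, the saddle point's and those of the minima on both sides, the barrier in electronic energy above the minimum at the reactant end of the path in the gas phase comes to 54.5 kcal/mol at B3LYP-D3(BJ)/def2-SVP, 60.2 kcal/mol at M06-2X/def2-TZVP and 57.7 kcal/mol at ωB97M-V/def2-TZVP.

Reaction energies get a paragraph of their own. At the level of the geometries the computed result is a -7.7 kcal/mol reaction energy in electronic energy between the minima at the two ends of the path at B3LYP-D3(BJ)/def2-SVP in the gas phase. The next level yields a -4.1 kcal/mol reaction energy in electronic energy between the minima at the two ends of the path at M06-2X/def2-TZVP//B3LYP-D3(BJ)/def2-SVP in the gas phase. The third entry for the step is a -3.9 kcal/mol reaction energy in electronic energy between the minima at the two ends of the path at ωB97M-V/def2-TZVP//B3LYP-D3(BJ)/def2-SVP in the gas phase.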